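What do the two paths share, before anything separates them? They start from the same two molecules, `Br[C:1]#[N+:2][O-:4]` and `C[C:9](C)=[CH:7]c1cccnc1`. What can be read from these drawings alone? The three-atom chain of the bromine-bearing molecule runs from C1 through N2 to O4, with a formal positive charge on N2 and a formal negative charge on O4. In the other molecule, C7 and C9 are joined by a double bond. C7 carries the pyridine ring and one hydrogen, and C9 carries two methyl groups. On both paths, C1 and O4 each bond to one end of that double bond, a ring of five atoms closes, C1-N2 drops from a triple to a double bond, and C7-C9 drops to a single bond.

Where, then, do the paths part? They part in which end of the chain goes to which carbon. The methyl-bearing carbon at oxygen path is drawn as `Br[C:1]#[N+:2][O-:4].C[C:9](C)=[CH:7]c1cccnc1>>C[C:9]1(C)[O:4][N:2]=[C:1](Br)[C@H:7]1c1cccnc1`. Here C1-C7 forms and O4-C9 forms, and the ring runs C1, N2, O4, C9, C7 and back to C1. The methyl-bearing carbon at carbon path is drawn as `Br[C:1]#[N+:2][O-:4].C[C:9](C)=[CH:7]c1cccnc1>>C[C:9]1(C)[C:1](Br)=[N:2][O:4][C@@H:7]1c1cccnc1`. Here C1-C9 forms and O4-C7 forms, and the ring runs C1, N2, O4, C7, C9 and back to C1. The two products are isomers, each with bromine on C1 and the pyridine ring on C7.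

Two questions are open. Which pairing of ends has the lower barrier, and by how much? What, if anything, tells the two saddle points apart?

Start with the geometry: how far apart are the atoms of the new bonds at each saddle point? The optimised structure on one path has lengths of 2.27 Å for C1-C7 and 2.42 Å for O4-C9 at the transition state of the methyl-bearing carbon at oxygen path. Its rival has lengths of 2.27 Å for C1-C9 and 2.43 Å for O4-C7 at the transition state of the methyl-bearing carbon at carbon path. A distance needs a measure of bond change beside it, and here bond orders are Wiberg bond orders in the IAO basis, at B3LYP-D3(BJ)/def2-SVP. Where do the two saddle points stand along their paths? In the calculation, the transition state is early in both paths.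

Now the heights, whose terms have to be fixed at the outset: energies are given in electronic energy at ωB97M-V/def2-TZVP//B3LYP-D3(BJ)/def2-SVP in the gas phase and a barrier is counted from the separated molecules, unless something else is named. What separates the two barriers? From the methyl-bearing carbon at oxygen path to the methyl-bearing carbon at carbon path the barrier in electronic energy above the separated molecules at ωB97M-V/def2-TZVP//B3LYP-D3(BJ)/def2-SVP in the gas phase goes up by 3.1 kcal/mol, from 9.7 kcal/mol to 12.8 kcal/mol. On these barriers, the methyl-bearing carbon at oxygen path is favoured over the methyl-bearing carbon at carbon path, of the paths computed.

Can that gap be taken at face value from one level of theory alone? The level of the geometries supplies a second pair of barriers: the barrier in electronic energy above the separated molecules at B3LYP-D3(BJ)/def2-SVP in the gas phase on the methyl-bearing carbon at oxygen path, 4.8 kcal/mol, is lower than that on the methyl-bearing carbon at carbon path, 7.0 kcal/mol. What about the far side of the two saddle points, where the isomeric rings stand? There, the reaction energy in electronic energy between the separate, relaxed molecules of the two sides at ωB97M-V/def2-TZVP//B3LYP-D3(BJ)/def2-SVP in the gas phase on the methyl-bearing carbon at oxygen path, -60.4 kcal/mol, is lower than that on the methyl-bearing carbon at carbon path, -57.9 kcal/mol. One question remains: do the new bonds at the two saddle points differ in how far they have come? The two paths are about the same in the mean share of their change in bond order that the two forming bonds have made and the synchronicity, all at the transition state.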